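Question: for the step `CC(=O)O/[CH:3]=[CH:6]/[CH:1]=[CH2:8].CO/[CH:9]=[CH:7]/C#N>>CO[C@H:9]1[CH2:8][CH:1]=[CH:6][C@H:3](OC(C)=O)[C@@H:7]1C#N`, what barrier does each level of theory assign to the same optimised structures, and how far does each value lie from the one at the level that produced those structures?

The reacting atoms form a ring of six atoms at the saddle point: C3, C6, C1, C8, C9 and C7, in that order around the ring. As drawn, from left to right, this step is a Diels-Alder reaction. Reading the two molecules gives the roles of these atoms. In the diene chain, C8 is the methylene end and C3 is the other end, which carries the oxygen of the ester group. In the partner, C9 carries the methoxy group and C7 carries the cyano group. Two bonds form: C8-C9 closes one side of the ring, and C3-C7 closes the other. In the drawn product, C1-C6 rises to a double bond. C8-C1 and C6-C3 each drop to a single bond, and C9-C7 drops to a single bond too. The saddle point is endo, with the cyano group as the reference group.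

The saddle point and the minima on both sides were optimised at B3LYP-D3(BJ)/def2-SVP, and every other level is a single point on those structures. Two things are open. What height does each level give this saddle point? What reaction energy does each level give the two sides?

For the numbers, unless something else is named, an energy here is an electronic energy at B3LYP-D3(BJ)/def2-SVP in the gas phase and a barrier is counted from the separated molecules. The starting figure for this step is a barrier of 17.2 kcal/mol in electronic energy above the separated molecules at B3LYP-D3(BJ)/def2-SVP in the gas phase. A change of basis set alone gives a barrier of 21.5 kcal/mol in electronic energy above the separated molecules at B3LYP-D3(BJ)/def2-TZVP//B3LYP-D3(BJ)/def2-SVP in the gas phase. A second functional, on the basis set of the optimisation, gives a barrier of 15.2 kcal/mol in electronic energy above the separated molecules at PBE0-D3(BJ)/def2-SVP//B3LYP-D3(BJ)/def2-SVP in the gas phase. A third functional, paired with the basis set of the first single point, gives a barrier of 23.2 kcal/mol in electronic energy above the separated molecules at ωB97M-V/def2-TZVP//B3LYP-D3(BJ)/def2-SVP in the gas phase.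

The two sides of the step come next, taken in the same sequence of levels. The calculation starts from a -37.6 kcal/mol reaction energy in electronic energy between the separate, relaxed molecules of the two sides at B3LYP-D3(BJ)/def2-SVP in the gas phase. The change of basis set brings a -30.4 kcal/mol reaction energy in electronic energy between the separate, relaxed molecules of the two sides at B3LYP-D3(BJ)/def2-TZVP//B3LYP-D3(BJ)/def2-SVP in the gas phase. With the second functional, the step has a -46.5 kcal/mol reaction energy in electronic energy between the separate, relaxed molecules of the two sides at PBE0-D3(BJ)/def2-SVP//B3LYP-D3(BJ)/def2-SVP in the gas phase. With the third functional, the step has a -41.6 kcal/mol reaction energy in electronic energy between the separate, relaxed molecules of the two sides at ωB97M-V/def2-TZVP//B3LYP-D3(BJ)/def2-SVP in the gas phase.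

How far does each barrier lie from the starting figure? Taking the basis set first, in electronic energy in the gas phase, the change from B3LYP-D3(BJ)/def2-SVP to B3LYP-D3(BJ)/def2-TZVP//B3LYP-D3(BJ)/def2-SVP raises the barrier, counted from the separated molecules, by 4.3 kcal/mol. For the second functional, in electronic energy in the gas phase, the change from B3LYP-D3(BJ)/def2-SVP to PBE0-D3(BJ)/def2-SVP//B3LYP-D3(BJ)/def2-SVP lowers the barrier, counted from the separated molecules, by 2.0 kcal/mol. For the third functional, in electronic energy in the gas phase, the change from B3LYP-D3(BJ)/def2-SVP to ωB97M-V/def2-TZVP//B3LYP-D3(BJ)/def2-SVP raises the barrier, counted from the separated molecules, by 6.0 kcal/mol.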